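`[C-:11]#[O+:10].[H]/N=[C:2](\C(N)N)[NH2:1]>>[H]/N=[C:2](\C(N)N)[C:11](=[O:10])[NH2:1]` is the first reaction. `C=C1C[CH2:9]C1.N=[C:12]=[NH:4]>>[H]/N=[C:12](/[NH2:4])[CH:9]1CC(=C)C1` is the second reaction. Which one sits behind the higher barrier, carbon monoxide pushing into a carbon-nitrogen bond of a small amidine, or methylenecyclobutane passing a ring hydrogen to the parent carbodiimide while bonding to its central carbon, and does the gap between the two stay put from electronic energy through to free energy?

Take the first reaction the way I take any scheme, one partner at a time. One partner is carbon monoxide: two atoms, C11 and O10, drawn with a triple bond, a formal minus on carbon and a formal plus on oxygen. The other partner is an amidine. Its centre, C2, carries three things: an imine nitrogen with one hydrogen on it, the amino nitrogen N1 with two hydrogens, and a carbon that bears one hydrogen and two amino groups. That is four nitrogens on a two-carbon molecule, with no ring anywhere. Eight bonds to hydrogen can be counted on it, and carbon monoxide adds none.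

Now look across the arrow. The imine and the carbon with the two amino groups are still on C2. The amino group N1 has left C2 and now sits on C11, and C11 sits on C2. So the carbon of carbon monoxide has pushed in between C2 and N1. Bond by bond, C11-C2 forms, C11-N1 forms and C2-N1 breaks, all in the same step. C11-O10 drops from a triple bond to a double bond. N1 carries its two hydrogens along, and no hydrogen changes its atom anywhere in the drawing. What stands at the end that was missing at the start is a primary amide, C11 with O10 and N1, joined straight to the imine carbon C2. The formal charges of carbon monoxide are gone. The product is a single open-chain molecule with an imine, an amide and two amino groups on its three carbons.

The second reaction has a different cast. One partner is methylenecyclobutane, a ring of four carbons, one of them carrying a double bond to a methylene group outside the ring. It is carbon and hydrogen alone, with eight hydrogens. C9 is the ring carbon opposite the one with the double bond, and it bears two hydrogens, of which H9 is the one that moves. The other partner is the parent carbodiimide: nitrogen, carbon, nitrogen in a row, with C12 in the middle, a double bond to each nitrogen and one hydrogen on each nitrogen. N4 is one of these two nitrogens.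

Across the arrow, C9-C12 forms, N4-H9 forms and C9-H9 breaks, again in the same step. C12-N4 drops to a single bond. So H9 has gone from carbon to nitrogen, and the ring now hangs on C12 through C9. The other nitrogen stays doubly bonded to C12 and keeps its hydrogen. What is new at the end is an amidine: C12 with an imine nitrogen, the amino nitrogen N4 with two hydrogens, and the ring carbon C9, which has one hydrogen left. The ring is still four carbons, and the double bond to the methylene group has stayed where it was.

Now lay the two drawings side by side. Each has eight heavy atoms. Each has two new bonds and one broken one, and each has a multiple bond that ends one order down as drawn. Each new skeleton gains one carbon-carbon bond. An amidine stands in both: it is the starting material of the first reaction and the product of the second. The broken bond joins carbon to nitrogen in the first reaction and carbon to hydrogen in the second. The first drawing has four nitrogens and an oxygen, the second two nitrogens and a hydrocarbon ring.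

The optimised saddle points add a shape to each drawing. In the first reaction three of the four named atoms, C2, N1 and C11, form a three-membered ring, and O10 stays outside it. In the second reaction the reacting atoms C9, C12, N4 and H9 form a ring of four.

Read off the two drawings, in the second reaction a hydrogen is among the atoms whose bonds form or break, in the first reaction none is; both start from two molecules and end as one; the two are paired because their electronic barriers lie within 5.0 kcal/mol, their heavy atoms within three, they share no molecule and are not of one class.

All barriers here stand at ωB97M-V/def2-TZVP on geometries from B3LYP-D3(BJ)/def2-SVP in the gas phase; each barrier is counted from the separated molecules. Temperature 298.15 K; zero-point and thermal terms from a frequency calculation at B3LYP-D3(BJ)/def2-SVP.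

From electronic energy to free energy, the first reaction's barrier in kcal/mol reads 77.5 (electronic energy), 77.0 (zero-point energy added), 76.2 (enthalpy), 87.3 (free energy, harmonic, 1 atm), 85.5 (free energy, low modes after Grimme, 1 M).

From electronic energy to free energy, the second reaction's barrier in kcal/mol reads 73.2 (electronic energy), 71.0 (zero-point energy added), 70.7 (enthalpy), 81.5 (free energy, harmonic, 1 atm), 80.1 (free energy, low modes after Grimme, 1 M).

Both drawings put two separate molecules left of the arrow and one right of it. At 298.15 K a move of the standard state from 1 atm to 1 M takes 1.9 kcal/mol (RT ln 24.46) off both free-energy barriers: two molecules become one saddle point in each reaction. The low modes' treatment after Grimme moves the first reaction's barrier by +0.1 and the second's by +0.5 kcal/mol in the last step, apart from the standard state.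

In electronic energy the first reaction's barrier is the higher by 4.3 kcal/mol, in free energy (low modes after Grimme, 1 M) by 5.4 kcal/mol: the gap has grown by 1.1 kcal/mol. Zero-point energy changes the first reaction's barrier less the second's by +1.7, the step to enthalpy by -0.5, the step to free energy by +0.3 and the last step by -0.4 kcal/mol: +1.1 kcal/mol in all, from +4.3 kcal/mol in electronic energy to +5.4 kcal/mol in free energy (low modes after Grimme, 1 M); a plus raises the first reaction's barrier against the second's. The largest of the four parts is that of zero-point energy; among pairs of this kind (a hydrogen at the changing bonds in one reaction alone; both from two molecules to one) drawn as this one is, computed alike, in which one step leads at all, it is that step in 57 of every 100. With zero-point energy the second reaction's barrier changes by -2.2 and the first reaction's by -0.5 kcal/mol: the lower step, by 1.7 kcal/mol, is the second reaction's.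

In the second reaction as drawn, the bond C9-H9 sits on the ring carbon opposite the carbon that carries the double bond. Over both reactions, the first reaction has eight modes above 2,500 cm-1 in the two separate molecules and eight at the saddle point; the second has ten and nine; in both the first count equals the number of bonds to hydrogen atoms; in the second reaction one bond to hydrogen breaks, C9-H9, and one such mode is missing at the saddle point; in the first reaction none breaks and none is missing. Keep the stretches of the bonds to hydrogen apart from everything else in each reaction, and the first reaction's zero-point step has -0.4 from the modes above 2,500 cm-1 and -0.1 kcal/mol from all other modes together, the second's -4.5 and +2.3 kcal/mol: the part of the modes above 2,500 cm-1 is the lower in the second reaction, by 4.1 kcal/mol. In the drawing of the second reaction one hydrogen changes partners, from carbon to nitrogen, while the first reaction leaves every hydrogen on its atom; in this pair, as in 67 of 100 of its kind, the lower zero-point step is that of the reaction with a hydrogen among the atoms whose bonds form or break; here every pair of the kind is counted, whichever step leads, and only the two zero-point steps are compared. Stretches of bonds to hydrogen make up the modes above 2,500 cm-1; the second reaction's saddle point has one such stretch fewer than the two separate molecules, that of the bond to hydrogen that breaks, and that stretch's zero-point energy comes off the barrier; the modes above 2,500 cm-1 put 4.1 kcal/mol between the two zero-point steps, and all other modes together take back 2.4 kcal/mol of it.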